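In the reaction `CC[C:6]#[N+:9][N-:4]C.CN(C)[C:2]#[N:3]>>CC[c:6]1[n:9][n:4](C)[c:2](N(C)C)[n:3]1`, an ethyl group sits on C6, a methyl group on N4 and a dimethylamino group on C2. The step drawn here, read from left to right, is a 1,3-dipolar cycloaddition of a nitrile imine to a nitrile.

What does each molecule bring to the step? The nitrile imine `CC[C:6]#[N+:9][N-:4]C` offers a chain of three atoms: C6 is triply bonded to N9, which carries the positive formal charge, and N9 is singly bonded to N4, which carries the negative one. The nitrile `CN(C)[C:2]#[N:3]` offers the triple bond between C2 and N3, and N3 is a bare end with no group on it.

Which bonds join the two molecules? Two bonds form, C6-N3 and N4-C2, each end of the chain taking one end of the nitrile's triple bond.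

What is new in the product? A five-membered ring of two carbons and three nitrogens has closed, and the formal charges are gone. C6-N9 and N3-C2 are drawn as triple bonds no longer. N4 is now bonded to three atoms: N9, C2 and its methyl carbon.

Electronic energies in the gas phase, barriers from the separated molecules; both levels on geometries from B3LYP-D3(BJ)/def2-SVP. 7.0 kcal/mol at M06-2X/def2-TZVP, 4.8 kcal/mol at ωB97M-V/def2-TZVP: this step's barrier moves by -2.2 kcal/mol between the two. Of its class 39 steps are computed alike: for them that move has a median of -2.0 kcal/mol, and eight of ten lie between -2.3 kcal/mol and -1.3 kcal/mol: this step lies inside that span. For a next step computed alike expect the barrier at ωB97M-V/def2-TZVP within 0.7 kcal/mol of its barrier at M06-2X/def2-TZVP plus the class's median: it held in eight of ten or more of these steps. Left as it stands, this step's 7.0 kcal/mol at M06-2X/def2-TZVP lies 2.2 kcal/mol from its barrier at ωB97M-V/def2-TZVP; adding the median gives 5.0 kcal/mol and leaves 0.2 kcal/mol: within the allowance. This step belongs to the 39 steps counted.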